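`C[N@+:6](c1ccccc1F)([CH2:5][C:9]#[CH:2])[O-:1]`

The bond to make is C2-O1 and the bond to break is C5-N6, in `C[N@+:6](c1ccccc1F)([CH2:5][C:9]#[CH:2])[O-:1]>>C[N:6](c1ccccc1F)[O:1][CH:2]=[C:9]=[CH2:5]`. The step drawn here, read from left to right, is a [2,3] shift of propargylamine N-oxides to O-allenyl hydroxylamines. The reactant is built around N6, which carries four groups: a methyl group, a phenyl ring with fluorine on an ortho carbon, the oxygen O1, and a propargyl chain attached through C5. As drawn, N6 bears a formal positive charge and O1 a formal negative charge. The chain runs from the methylene carbon C5 to C9, and a triple bond joins C9 to the terminal carbon C2, which bears one hydrogen. The product is drawn with formal charges on none of its atoms, and in it N6 and O1 are joined by a single bond, with O1 also bonded to C2. C9-C5 rises to a double bond, and C2-C9, triple in the reactant, is drawn double in the product. C9 then stands between two double bonds in an allene unit, with C5 as its methylene end and C2 carrying one hydrogen and O1.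

No structure was relaxed in a solvent model: each such model acts on the gas-phase geometries as they are; as its zero a barrier has the reactant at its lowest located minimum; one level serves throughout, B3LYP-D3(BJ)/def2-SVP, and the energies are electronic. This step's barrier is 15.8 kcal/mol in a conductor-like polarizable continuum model of acetonitrile and 14.8 kcal/mol in the SMD (solvation model based on density) continuum model of acetonitrile, a shift of -1.0 kcal/mol with the change of model. Among the steps counted for the class, 36 in all, the shift of the barrier has -1.1 kcal/mol as its median and -1.7 kcal/mol to -0.8 kcal/mol as the span of eight in ten; this step belongs to those counted and lies within that span. For a further step that belongs to this class, to get the barrier in the SMD model of acetonitrile, take 1.1 kcal/mol off the one in the conductor-like model of acetonitrile, plus or minus 0.6 kcal/mol (so far does the span reach from its median); the margin takes up the spread of the shift: how near a continuum model comes to a real solvent is another matter; more than half of the median shift is margin here (0.6 kcal/mol of 1.1 kcal/mol): the direction carries to a further step, the size much less so. This step's barrier by the rule is 15.8 kcal/mol less 1.1 kcal/mol, which is 14.7 kcal/mol; computed in the SMD model of acetonitrile, the barrier is 14.8 kcal/mol; the gap, 0.1 kcal/mol, lies inside the margin; had nothing been taken off, 1.0 kcal/mol would lie between the two. On the same geometries the more reliable ωB97M-V/def2-TZVP puts this step's gas-phase barrier 10.1 kcal/mol higher than B3LYP-D3(BJ)/def2-SVP does.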